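The question: which bonds change in `[CH:7]#[N+:4][S-:1].CO[C@H](C)[CH:5]=[O:2]>>CO[C@H](C)[C@H:5]1[CH:7]=[N:4][S:1][O:2]1`, and how far apart do two calculations place its barrier on one set of geometries? As drawn, from left to right, this step is a 1,3-dipolar cycloaddition of a nitrile sulfide to a carbonyl group. This way round is one of two ways in which these two partners could add; calculation alone does not settle which way such partners take in an experiment. In the nitrile sulfide `[CH:7]#[N+:4][S-:1]`, C7 bears one hydrogen and a triple bond to N4; N4 carries the formal positive charge and S1, bonded to N4, the formal negative charge. In the aldehyde `CO[C@H](C)[CH:5]=[O:2]`, C5 bears one hydrogen and a double bond to O2, and its neighbour is a stereocentre with a methoxy group and a methyl group. C7-C5 forms and S1-O2 forms. C7-N4 drops to a double bond and C5-O2 drops to a single bond. The product `CO[C@H](C)[C@H:5]1[CH:7]=[N:4][S:1][O:2]1` holds a new five-membered ring, with C5 as a new stereocentre bearing one hydrogen and the side chain, and with no formal charge on N4 or S1. On geometries from B3LYP-D3(BJ)/def2-SVP throughout: electronic energies in the gas phase, with barriers from the separated molecules. From B3LYP-D3(BJ)/def2-SVP to B3LYP-D3(BJ)/def2-TZVP this step's barrier goes from 8.4 kcal/mol to 11.3 kcal/mol: by +2.9 kcal/mol. In its class the 52 steps computed alike have a median move of +3.3 kcal/mol; the middle eight tenths reach from +2.4 kcal/mol to +4.2 kcal/mol: this step lies inside that span. The class's median added to the barrier at B3LYP-D3(BJ)/def2-SVP estimates the barrier at B3LYP-D3(BJ)/def2-TZVP for a next step computed alike, 0.9 kcal/mol being the allowance: the sum lay that near in eight of ten or more of the steps counted. With nothing added this step's barriers at B3LYP-D3(BJ)/def2-SVP and at B3LYP-D3(BJ)/def2-TZVP lie 2.9 kcal/mol apart; the class's median added gives a sum of 11.7 kcal/mol, 0.4 kcal/mol away: within the allowance. None of the 52 steps counted is this step.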